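You asked: when these two ketenes join, which new bond comes first, and how high is the climb?

Let us begin with the drawing, because a good deal can be read off it. In `CCC=[C:7]=[O:1]` the carbon C7 is the central carbon of the ketene. It is double-bonded to O1 and to a carbon that bears an ethyl group. In `C[C:6](F)=[C:5]=O` the carbon C6 carries a methyl group and a fluorine, and its neighbour C5 is the central ketene carbon, with an oxygen of its own. The methyl group and the fluorine therefore sit directly on a reacting carbon, while the ethyl group stands one atom away from C7.

As drawn, from left to right, this step is a [2+2] cycloaddition of two ketenes to a 4-alkylidene beta-lactone (the diketene type).

The product, `CC/C=[C:7]1/[O:1][C:5](=O)[C@:6]1(C)F`, holds a four-membered ring. Its ring runs from C6 to C7, on to O1, on to C5 and back to C6. Two bonds form, C6-C7 and C5-O1. As drawn, C6-C5 drops to a single bond, and C7-O1 drops to a single bond as well. C5 keeps its own oxygen as a carbonyl group outside the ring. C7 keeps its double bond to the carbon with the ethyl group, and that double bond also stands outside the ring. C6 ends up bonded to its methyl group, its fluorine, C5 and C7.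

Let us now follow a forecaster who worked from these structures alone. The forecaster reasoned that C7 would be the electrophilic site and that C6 would attack it. It reasoned that the C6-C7 bond would organise the transition state. The forecaster expected O1 to swing in afterwards and close onto C5. It reasoned that C6-C7 would therefore come earlier and that C5-O1 would form mostly beyond the transition state. The forecaster concluded that the path would run in two stages through a single saddle point. It judged that the transition state should be central, with the ring closure still largely incomplete there. The forecaster thought that the fluorine on C6 would reduce the nucleophilicity of that carbon and that the methyl group would compensate somewhat. It expected the ethyl group to raise the energy of the electrophilic centre slightly. It expected a cost from building the quaternary, stereogenic C6. The forecaster guessed a figure for the barrier from these substituents.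

Now to the calculation. Unless something else is named, an energy here is an electronic energy at B3LYP-D3(BJ)/def2-SVP in the gas phase, and a barrier is counted from the complex of the two partners. The bond orders are of Wiberg's kind, in the IAO basis.

To answer you, we walk along the path from the complex of the two ketenes towards the product end, and we stop at two points. At each stop there are two things to look at: the energy and the two forming bonds.

Where does the top of the barrier lie? The transition state comes at 30% of the stretch of the path in which the bonds change. Let the eye go to the two forming bonds at that top. At 30% of the stretch of the path in which the bonds change the electronic energy at B3LYP-D3(BJ)/def2-SVP in the gas phase is 20.7 kcal/mol above the complex of the two partners, with C6-C7 at 1.99 Å (bond order 0.38), C5-O1 at 2.28 Å (0.16).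

How high is the climb, then? It comes out as a barrier of 20.7 kcal/mol in electronic energy above the complex of the two partners at B3LYP-D3(BJ)/def2-SVP in the gas phase. Beside it stands a barrier of 20.9 kcal/mol in electronic energy above the complex of the two partners at ωB97M-V/def2-TZVP//B3LYP-D3(BJ)/def2-SVP in the gas phase. On the height, the blind forecast of 27.0 kcal/mol for the barrier in electronic energy above the complex of the two partners at B3LYP-D3(BJ)/def2-SVP in the gas phase lies 6.3 kcal/mol over the calculated value.

As for the place of the saddle point on the path, the blind forecast that the transition state would be central does not hold: judged by how far the bond changes have come, the transition state is early.

Now your question about the sequence: do the two bonds change together, or one after the other? C6-C7 is further along than C5-O1 at the transition state. C6-C7 is half changed at 35% of the stretch of the path in which the bonds change, while C5-O1 is half changed at 60% of that stretch. The blind forecast that C6-C7 would change before C5-O1 along the path holds: along the path C5-O1 lags behind C6-C7.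

What shape does the whole path have? The forecast that the path would run in two stages does not hold: the path runs in one stage.

Now take the same two forming bonds on the other side of the barrier, close to the end of the stretch in which they change. At 99% of the stretch of the path in which the bonds change the electronic energy at B3LYP-D3(BJ)/def2-SVP in the gas phase is 20.4 kcal/mol below the complex of the two partners, with C6-C7 at 1.52 Å (bond order 0.93), C5-O1 at 1.41 Å (0.93).

At 99% of that stretch the path is not yet at its end: the energy there lies 14.5 kcal/mol above the minimum at the product end of the path. The calculation gives a reaction energy in electronic energy between the minima at the two ends of the path at B3LYP-D3(BJ)/def2-SVP in the gas phase that comes to -34.9 kcal/mol.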